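The ring of atoms in which the bonds change has five members, three from one molecule and two from the other, and the reaction that closes it is `[N-:3]=[N+:5]=[O:4].C[C:8](C1CCCC1)=[CH2:9]>>C[C@:8]1(C2CCCC2)[N:3]=[N:5][O:4][CH2:9]1`. As drawn, from left to right, this step is a 1,3-dipolar cycloaddition of nitrous oxide to an alkene. On the left stand two separate molecules. Nitrous oxide is a chain of three atoms with N5 at its centre, N3 at its nitrogen end and O4 at its oxygen end; it carries a formal negative charge on N3 and a formal positive charge on N5. The alkene contributes C8 and C9, joined by a double bond. C9 is a methylene end, and C8 bears a methyl group and a cyclopentyl group. On the right stands one neutral molecule, whose ring consists of two nitrogens, one oxygen and two carbons. Two bonds are new on this side. O4-C9 forms between the oxygen end of the chain and the methylene end of the alkene. N3-C8 forms between the nitrogen end of the chain and the carbon that bears the two groups. O4-N5 drops to a single bond, and C9-C8 drops to a single bond. The formal charges on N3 and N5 are absent from the drawing of the product. C8 and C9 each end with four single bonds, and C8 is a stereocentre, drawn in one configuration. A reaction energy here is the product side's energy less the reactant side's, taken between the separate, relaxed molecules of the two sides; in this class two molecules become one; energies, geometries and harmonic frequencies alike come from B3LYP-D3(BJ)/def2-SVP, gas phase. A correction of +3.4 kcal/mol leads from this step's reaction energy of -9.5 kcal/mol in electronic energy to -6.1 kcal/mol with zero-point energy. Zero-point energy is what vibrations hold even at absolute zero; two molecules end as one, so free motion has turned into further vibrations, and the product side holds more zero-point energy. Class aside, over 22,029 computed steps in which two molecules become one, none larger than 28 non-hydrogen atoms, around a median of +4.5 kcal/mol, four in five of the corrections lie from +3.4 kcal/mol to +5.6 kcal/mol; so a step of no known class is estimated by its electronic reaction energy plus 4.5 kcal/mol, with 1.1 kcal/mol as the margin. That count is mostly of cycloadditions, though, and a whole class of any kind can lie outside its margin. For the 152 steps counted in this class alone the correction has a median of +3.0 kcal/mol and spans +2.5 kcal/mol to +3.4 kcal/mol in four cases of five; this step's own correction lies at the upper end of that range. To estimate the reaction energy with zero-point energy of a further step of this class, add 3.0 kcal/mol to its electronic reaction energy and allow 0.5 kcal/mol, as far as that range reaches from the median; it is the correction's spread that the margin measures: how accurate the reaction energy is at this level is another matter. Worked on this step, the rule by the count of molecules gives -5.0 kcal/mol; computed: -6.1 kcal/mol; 1.1 kcal/mol apart, inside the count's margin of 1.1 kcal/mol. By the class's median, -9.5 kcal/mol plus 3.0 kcal/mol, the estimate for this step is -6.5 kcal/mol: a gap of 0.4 kcal/mol to the computed -6.1 kcal/mol, inside the class's margin of 0.5 kcal/mol; on this step the class's rule is the closer of the two.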